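`c1cc([C:4]#[CH:1])ccn1.C[S:6][OH:2]`

I have to make C4-H2, make C1-S6 and break O2-H2 in `c1cc([C:4]#[CH:1])ccn1.C[S:6][OH:2]>>C[S@:6](/[CH:1]=[CH:4]/c1ccncc1)=[O:2]`. As drawn, from left to right, this step is a syn addition of a sulfenic acid to an alkyne over five centres, giving the vinyl sulfoxide.

Now I read the left side atom by atom. C1 is the terminal carbon of the alkyne and carries one hydrogen. C4 is the inner alkyne carbon and carries the six-membered ring, which holds one nitrogen. S6 carries a methyl group and O2. O2 carries H2. That is all of the left side I need.

Now the right side. The former H2 stands on C4. S6 stands on C1. C1 keeps its own hydrogen. C4 keeps its ring. O2 stays on S6 and has given up H2. C4-C1 is drawn triple on the left and double on the right, and S6-O2 single on the left and double on the right. So H2 moves from O2 to C4, and S6 goes onto C1, at the two carbons of the same alkyne. I take that as my map of the atoms.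

Two things are open, and I will ask each when I reach it. I need my terms in place now. By bond order is meant the Wiberg bond order in the IAO basis, by charge the IAO charge. Unless something else is named, barriers are counted from the complex of the two partners and given in electronic energy, in the gas phase, at B3LYP-D3(BJ)/def2-SVP.

I start at the near end of the stretch. I look at three bonds by their labels: C4-H2, C1-S6 and O2-H2. 2% into the stretch of the path in which the bonds change, the electronic energy at B3LYP-D3(BJ)/def2-SVP in the gas phase stands at 9.7 kcal/mol above the complex of the two partners; C4-H2 is 2.05 Å long (bond order 0.05), C1-S6 is 2.77 Å long (0.10), O2-H2 is 0.98 Å long (0.81).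

Where does the transition state lie? 50% of the stretch of the path in which the bonds change lies before the transition state. How far have the bonds come there? Judged by how far the bond changes have come at the transition state, 38% on average (under 40% early, over 60% late), the transition state is early; the per cent of the stretch says where it lies on the way, which is another measure.

Now the height of the saddle point. In the calculation I find a barrier that comes to 18.3 kcal/mol in electronic energy above the complex of the two partners at B3LYP-D3(BJ)/def2-SVP in the gas phase. Beside it stands a barrier that comes to 18.9 kcal/mol in electronic energy above the complex of the two partners at ωB97M-V/def2-TZVP//B3LYP-D3(BJ)/def2-SVP in the gas phase.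

Do O2-H2 and C4-H2 change together, or one after the other? Along the path O2-H2 and C4-H2 change together. Along the path the bonds change in one stage.

Now I compare C1-S6 with the two bonds at H2. Which is further along at the transition state, C1-S6 or O2-H2? At the transition state, C1-S6 is further along than O2-H2. And how does C4-H2 stand against C1-S6 there? At the transition state, C4-H2 is less advanced than C1-S6.

I go on past the saddle point. H2 is the atom to look at, and then the C1-S6 bond. 74% into the stretch of the path in which the bonds change, the electronic energy at B3LYP-D3(BJ)/def2-SVP in the gas phase stands at 1.2 kcal/mol above the complex of the two partners; C4-H2 is 1.12 Å long (bond order 0.80), C1-S6 is 2.00 Å long (0.77), O2-H2 is 1.71 Å long (0.10). At 74% of that stretch the path is not yet at its end: the energy there lies 18.4 kcal/mol above the minimum at the product end of the path. The calculation gives a reaction energy of -17.2 kcal/mol in electronic energy between the minima at the two ends of the path at B3LYP-D3(BJ)/def2-SVP in the gas phase. Oxidised sulfur needs a larger basis than def2-SVP. This step's reaction energy is better taken from ωB97M-V/def2-TZVP, which on the same geometries gives -25.7 kcal/mol.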